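Frontier orbitals are where I start with this pair of molecules: partner A is `CC(=O)[CH:9]=[N+:7]=[N-:6]`, which bears N6, N7 and C9, and partner B is `[N:5]#[C:4]S(=O)(=O)c1ccc(Cl)cc1`, which bears C4 and N5. The calculation places the HOMO of partner A at -6.8 eV at B3LYP-D3(BJ)/def2-SVP and the LUMO of partner A at -2.0 eV at B3LYP-D3(BJ)/def2-SVP. On the other side stand the HOMO of partner B at -7.9 eV at B3LYP-D3(BJ)/def2-SVP and the LUMO of partner B at -2.4 eV at B3LYP-D3(BJ)/def2-SVP. Which pairing of a filled orbital with an empty one is the closer? The gap from the HOMO of partner A to the LUMO of partner B at B3LYP-D3(BJ)/def2-SVP, 4.4 eV, is smaller than the gap from the HOMO of partner B to the LUMO of partner A at B3LYP-D3(BJ)/def2-SVP, 6.0 eV.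

Here is the step as drawn: `CC(=O)[CH:9]=[N+:7]=[N-:6].O=S(=O)(c1ccc(Cl)cc1)[C:4]#[N:5]>>CC(=O)[C@@H:9]1[N:7]=[N:6][N:5]=[C:4]1S(=O)(=O)c1ccc(Cl)cc1`. As drawn, from left to right, this step is a 1,3-dipolar cycloaddition of a diazo compound to a nitrile.

Reading the drawing, two bonds form, C9-C4 and N6-N5, and a ring of five atoms closes, running C9, N7, N6, N5, C4. C9-N7 drops to a single bond, and C4-N5 drops from a triple to a double bond. C9 carries a hydrogen and the ketone carbonyl. C4 carries the sulfonyl group with its chlorophenyl ring. Do the two new bonds grow at one pace, or does one of them run on alone? Does the path stop anywhere on the way?

Take the lengths at the saddle point, which has a single imaginary frequency of 429i cm-1. The optimised structure shows C9-C4 at 1.92 Å and N6-N5 at 2.41 Å at the transition state. For scale, the finished ring has C9-C4 measuring 1.50 Å at the product end of the path and N6-N5 measuring 1.48 Å.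

To judge how far each bond has come, I need a yardstick: bond orders are Wiberg bond orders in the IAO basis and charges are IAO charges, at B3LYP-D3(BJ)/def2-SVP. The bond order of N6-N5 at the transition state, 0.22, is smaller than that of C9-C4, 0.48. Of the full change, C9-C4 has made 48% of its change in bond order at the transition state, and N6-N5 has made 22% of its change in bond order. The old bonds in the ring are on the move as well, with C9-N7 with a bond order of 1.16, C4-N5 with a bond order of 2.48 and N7-N6 with a bond order of 2.44. Does the path pause between the two closures? Along the path the bonds change in one stage, and along the path C9-C4 changes before N6-N5.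

Where does this structure lie between the two ends? The saddle point is early: the two forming bonds have made 35% of their change in bond order on average at the transition state. Which partner gives electrons on the way there? In the calculation, partner A has given up 0.29 e of charge at the transition state, and partner B has taken up 0.29 e of charge at the transition state.

Now for what all this costs. Barriers are counted from the complex of the two partners; unless something else is named they are given in free energy (low modes after Grimme, 1 atm), in the gas phase, at ωB97M-V/def2-TZVP//B3LYP-D3(BJ)/def2-SVP. What does it take to bend each partner into shape? The electronic distortion energy of partner A at B3LYP-D3(BJ)/def2-SVP in the gas phase, 20.9 kcal/mol, is larger than that of partner B, 11.1 kcal/mol. Once bent, the two partners attract each other, with an electronic interaction energy of -26.4 kcal/mol between the two distorted partners at the transition state at B3LYP-D3(BJ)/def2-SVP in the gas phase. How high is the climb from the complex? The calculation puts it at a 19.9 kcal/mol barrier in free energy (low modes after Grimme, 1 atm) above the complex of the two partners at ωB97M-V/def2-TZVP//B3LYP-D3(BJ)/def2-SVP in the gas phase. And where does the step end? The ring closes with a -3.1 kcal/mol reaction energy in free energy (low modes after Grimme, 1 atm) between the minima at the two ends of the path at ωB97M-V/def2-TZVP//B3LYP-D3(BJ)/def2-SVP in the gas phase.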